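In `C1CC[S:9]CC1` the atom S9 sits between two methylene groups. Those groups belong to a six-membered ring. In `C/C=C/[CH2:1][Br:7]` the carbon C1 carries Br7 and two hydrogens, and its remaining neighbour belongs to a carbon-carbon double bond that ends in a methyl group. The step as drawn is `C1CC[S:9]CC1.C/C=C/[CH2:1][Br:7]>>C/C=C/[CH2:1][S+:9]1CCCCC1.[Br-:7]`. Between the two sides the bond S9-C1 forms and the bond C1-Br7 breaks. The left side is neutral, while the right side holds a sulfonium cation and a bromide anion. The step drawn here, read from left to right, is a bimolecular alkylation of a sulfide by an alkyl halide to a sulfonium salt.

How high should the barrier be, judged from the structures alone? The forecaster reasoned that a primary carbon would leave the backside open to S9. It thought that the neighbouring double bond would conjugate with C1 in the transition state. The forecaster expected this to lower the barrier against a saturated primary bromide. Bromide should be a good leaving group. The forecaster also expected a barrier above that of an anionic nucleophile, since charge would have to develop along the path. And how far should the step go? The forecaster reasoned that the carbon-sulfur bond formed would be weaker than the carbon-bromine bond broken. It thought that the continuum would stabilise the ions without making the step strongly exothermic.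

What, then, is the height of the saddle point? Unless something else is named, an energy here is an electronic energy at ωB97M-V/def2-TZVP on geometries from B3LYP-D3(BJ)/ma-def2-SVP (with p functions on hydrogen) in a conductor-like polarizable continuum model of acetonitrile, and a barrier is counted from the separated molecules; the geometries were optimised in that medium too. The calculation finds a 16.5 kcal/mol barrier in electronic energy above the separated molecules at ωB97M-V/def2-TZVP//B3LYP-D3(BJ)/ma-def2-SVP (with p functions on hydrogen) in a conductor-like polarizable continuum model of acetonitrile. The blind forecast of 17.0 kcal/mol for the barrier in electronic energy above the separated molecules at ωB97M-V/def2-TZVP//B3LYP-D3(BJ)/ma-def2-SVP (with p functions on hydrogen) in a conductor-like polarizable continuum model of acetonitrile was 0.5 kcal/mol too high, which counts as a hit.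

What happens to that number when the kind of energy changes? Zero-point energy is the vibrational energy that a molecule keeps even in its lowest state. With that term included, the same saddle point carries a 16.6 kcal/mol barrier in electronic energy with zero-point energy above the separated molecules at ωB97M-V/def2-TZVP//B3LYP-D3(BJ)/ma-def2-SVP (with p functions on hydrogen) in a conductor-like polarizable continuum model of acetonitrile. Enthalpy is the next kind, with a 17.1 kcal/mol barrier in enthalpy above the separated molecules at ωB97M-V/def2-TZVP//B3LYP-D3(BJ)/ma-def2-SVP (with p functions on hydrogen) in a conductor-like polarizable continuum model of acetonitrile. In harmonic free energy the count comes to a 27.1 kcal/mol barrier in free energy (harmonic, 1 atm) above the separated molecules at ωB97M-V/def2-TZVP//B3LYP-D3(BJ)/ma-def2-SVP (with p functions on hydrogen) in a conductor-like polarizable continuum model of acetonitrile. A change in the treatment of the low modes gives a 28.8 kcal/mol barrier in free energy (low modes after Grimme, 1 atm) above the separated molecules at ωB97M-V/def2-TZVP//B3LYP-D3(BJ)/ma-def2-SVP (with p functions on hydrogen) in a conductor-like polarizable continuum model of acetonitrile. A change of standard state in the harmonic treatment leads to a 25.2 kcal/mol barrier in free energy (harmonic, 1 M) above the separated molecules at ωB97M-V/def2-TZVP//B3LYP-D3(BJ)/ma-def2-SVP (with p functions on hydrogen) in a conductor-like polarizable continuum model of acetonitrile. The same change with the low modes treated after Grimme leads to a 26.9 kcal/mol barrier in free energy (low modes after Grimme, 1 M) above the separated molecules at ωB97M-V/def2-TZVP//B3LYP-D3(BJ)/ma-def2-SVP (with p functions on hydrogen) in a conductor-like polarizable continuum model of acetonitrile.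

From where should the count start? The two partners can meet in a complex at the reactant end of the path, and that complex offers a second zero. Counted from it, the saddle point carries a 15.1 kcal/mol barrier in electronic energy above the complex of the two partners at ωB97M-V/def2-TZVP//B3LYP-D3(BJ)/ma-def2-SVP (with p functions on hydrogen) in a conductor-like polarizable continuum model of acetonitrile. The free energy from that complex gives a 16.9 kcal/mol barrier in free energy (harmonic, 1 M) above the complex of the two partners at ωB97M-V/def2-TZVP//B3LYP-D3(BJ)/ma-def2-SVP (with p functions on hydrogen) in a conductor-like polarizable continuum model of acetonitrile. One comparison of the two zeros remains. The barrier in electronic energy at B3LYP-D3(BJ)/ma-def2-SVP (with p functions on hydrogen) in a conductor-like polarizable continuum model of acetonitrile counted from the complex of the two partners and that counted from the separated molecules lie 0.3 kcal/mol apart, which counts as about the same. One caution: in a basis of this size each partner borrows the other's basis functions once the two are close, which lowers the complex and the transition state by a few kcal/mol against the separated molecules (basis-set superposition).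

Where does the step lead? The path ends with a reaction energy of -12.0 kcal/mol in electronic energy between the minima at the two ends of the path at B3LYP-D3(BJ)/ma-def2-SVP (with p functions on hydrogen) in a conductor-like polarizable continuum model of acetonitrile. The same path has a reaction energy of -11.9 kcal/mol in electronic energy between the minima at the two ends of the path at ωB97M-V/def2-TZVP//B3LYP-D3(BJ)/ma-def2-SVP (with p functions on hydrogen) in a conductor-like polarizable continuum model of acetonitrile. The two sides have a reaction energy of -8.8 kcal/mol in electronic energy between the separate, relaxed molecules of the two sides at ωB97M-V/def2-TZVP//B3LYP-D3(BJ)/ma-def2-SVP (with p functions on hydrogen) in a conductor-like polarizable continuum model of acetonitrile. The blind forecast of -3.0 kcal/mol for the reaction energy in electronic energy between the separate, relaxed molecules of the two sides at ωB97M-V/def2-TZVP//B3LYP-D3(BJ)/ma-def2-SVP (with p functions on hydrogen) in a conductor-like polarizable continuum model of acetonitrile was 5.8 kcal/mol too high.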